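`Fc1c(F)c(F)c(C(c2c(F)c(F)c(F)c(F)c2F)[S@@H+:4][SiH2-:9])c(F)c1F`

Sulfur S4 carries three partners as drawn: a carbon that bears two pentafluorophenyl rings, the hydrogen H4 and the silicon Si9. Si9 holds two hydrogens of its own besides H4's future place, and its one heavy neighbour is S4. S4 is drawn with a positive formal charge and Si9 with a negative one. Each ring is a six-membered carbon ring with five fluorine atoms on it, and the carbon between the two rings keeps its own hydrogen on both sides of the arrow. The step as drawn is `Fc1c(F)c(F)c(C(c2c(F)c(F)c(F)c(F)c2F)[S@@H+:4][SiH2-:9])c(F)c1F>>Fc1c(F)c(F)c(C(c2c(F)c(F)c(F)c(F)c2F)[S:4][SiH3:9])c(F)c1F`.

As drawn, from left to right, this step is a shift of a hydrogen from sulfur to silicon in the Lewis adduct of a silylene with a single thiol molecule, the second half of the insertion into the S-H bond, computed in the gas phase.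

On the right of the arrow, the former H4 sits on Si9, which now holds three hydrogens. S4 is a neutral sulfur that links this silicon to the carbon with the two rings, and the two formal charges are gone. Si9-H4 forms and S4-H4 breaks. H4 is the one atom that changes its partner, and neither ring takes part in a drawn bond change.

This step can be followed through H4 and its two neighbours, S4 and Si9, in energies and in bond orders. The level is B3LYP-D3(BJ)/def2-SVP in the gas phase, the energies are given in electronic energy and a barrier is counted from the minimum at the reactant end of the path, unless something else is named. By bond order is meant the Wiberg bond order in the IAO basis, by charge the IAO charge. At H4, between S4 and Si9, once 25% of the stretch of the path in which the bonds change lies behind, the electronic energy at B3LYP-D3(BJ)/def2-SVP in the gas phase has come to 11.5 kcal/mol above the minimum at the reactant end of the path; Si9-H4 measures 2.02 Å (bond order 0.16), S4-H4 measures 1.40 Å (0.80).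

Where does the transition state lie? The transition state is reached at 58% of the stretch of the path in which the bonds change.

How high does it stand? For the passage of H4 from S4 to Si9, the calculation finds a barrier that comes to 13.7 kcal/mol in electronic energy above the minimum at the reactant end of the path at B3LYP-D3(BJ)/def2-SVP in the gas phase. Beside it stands a barrier that comes to 17.4 kcal/mol in electronic energy above the minimum at the reactant end of the path at ωB97M-V/def2-TZVP//B3LYP-D3(BJ)/def2-SVP in the gas phase.

How far have the two changing bonds come at the transition state? The two forming and breaking bonds have made 55% of their change in bond order at the transition state, on average: by that measure (under 40% early, over 60% late) it is central; where it lies on the way, in per cent of the stretch, is another measure.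

The path has a single stage. Past the transition state, at H4 again, once 93% of the stretch of the path in which the bonds change lies behind, the electronic energy at B3LYP-D3(BJ)/def2-SVP in the gas phase has come to 7.2 kcal/mol above the minimum at the reactant end of the path; Si9-H4 measures 1.51 Å (bond order 0.86), S4-H4 measures 2.00 Å (0.12). At 93% of that stretch the path is not yet at its end: the energy there lies 51.7 kcal/mol above the minimum at the product end of the path. The whole step comes out with a -44.5 kcal/mol reaction energy in electronic energy between the minima at the two ends of the path at B3LYP-D3(BJ)/def2-SVP in the gas phase.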